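Read from the left of `C[N:7]=[C:2]=[N:4]C(F)(F)F.C[C:9](=[O:5])[OH:3]>>C/[N:7]=[C:2](/[NH:4]C(F)(F)F)[O:5][C:9](C)=[O:3]`, the carbodiimide has its central carbon C2 between two nitrogens: N7 carries a methyl group and N4 a trifluoromethyl group. The carboxylic acid offers C9, which bears a methyl group, the carbonyl oxygen O5 and the hydroxyl oxygen O3; H3 sits on O3. On the right of the arrow, the former H3 sits on N4, the nitrogen with the trifluoromethyl group, and O5 is bonded to C2, while N7 keeps its methyl group and takes up no hydrogen. The two bonds that form are N4-H3 and C2-O5, and the one that breaks is O3-H3. As drawn, N4-C2 drops to a single bond, O5-C9 drops to a single bond and C9-O3 rises to a double bond. The oxygen that ends up on C2 is the former carbonyl oxygen, and the oxygen that held the hydrogen becomes the new carbonyl oxygen of the acyl group. The step drawn here, read from left to right, is an addition of a carboxylic acid to a carbodiimide over a ring of six, giving the O-acylisourea.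

How high is the barrier of this step, and how far does that number differ from one level to the next? The saddle point and the minima on both sides were optimised at B3LYP-D3(BJ)/def2-SVP in the gas phase, and every other level named below is a single point on those structures. Barriers are counted from the complex of the two partners; unless something else is named they are given in electronic energy, in the gas phase, at B3LYP-D3(BJ)/def2-SVP. The levels are taken one functional after another and one basis set after another. What does the dispersion term do on these structures? At B3LYP-D3(BJ)/def2-SVP, in electronic energy, the D3(BJ) dispersion term moves the barrier, counted from the complex of the two partners, by 0.7 kcal/mol, which counts as about the same. A different functional and a different basis set come in at the next level. Set against B3LYP-D3(BJ)/def2-SVP, PBE0-D3(BJ)/def2-TZVP//B3LYP-D3(BJ)/def2-SVP moves the barrier, counted from the complex of the two partners, by 0.5 kcal/mol, which counts as about the same, both in electronic energy in the gas phase. Two levels with a third functional remain, each with its own basis set. Set against B3LYP-D3(BJ)/def2-SVP, ωB97X-D/6-311+G(d,p)//B3LYP-D3(BJ)/def2-SVP raises the barrier, counted from the complex of the two partners, by 3.5 kcal/mol, both in electronic energy in the gas phase. With the other basis set, set against B3LYP-D3(BJ)/def2-SVP, ωB97X-D/def2-TZVP//B3LYP-D3(BJ)/def2-SVP raises the barrier, counted from the complex of the two partners, by 3.2 kcal/mol, both in electronic energy in the gas phase. What, then, are the barriers themselves, in the same order of levels? In the calculation, keeping the structures of the saddle point and of the minima on both sides as B3LYP-D3(BJ)/def2-SVP gave them, the barrier in electronic energy above the complex of the two partners in the gas phase is 16.3 kcal/mol at B3LYP-D3(BJ)/def2-SVP, 17.0 kcal/mol at B3LYP/def2-SVP, 15.8 kcal/mol at PBE0-D3(BJ)/def2-TZVP, 19.8 kcal/mol at ωB97X-D/6-311+G(d,p) and 19.5 kcal/mol at ωB97X-D/def2-TZVP.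

Now the reaction energies, for the same step and the same structures. The optimised structures themselves carry a -3.8 kcal/mol reaction energy in electronic energy between the minima at the two ends of the path at B3LYP-D3(BJ)/def2-SVP in the gas phase. The first single points on them give a -2.6 kcal/mol reaction energy in electronic energy between the minima at the two ends of the path at B3LYP/def2-SVP//B3LYP-D3(BJ)/def2-SVP in the gas phase and a -5.5 kcal/mol reaction energy in electronic energy between the minima at the two ends of the path at PBE0-D3(BJ)/def2-TZVP//B3LYP-D3(BJ)/def2-SVP in the gas phase. The remaining two come to a -2.9 kcal/mol reaction energy in electronic energy between the minima at the two ends of the path at ωB97X-D/6-311+G(d,p)//B3LYP-D3(BJ)/def2-SVP in the gas phase and a -3.8 kcal/mol reaction energy in electronic energy between the minima at the two ends of the path at ωB97X-D/def2-TZVP//B3LYP-D3(BJ)/def2-SVP in the gas phase.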